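Both paths start from the same two molecules, `[CH:7]#[N+:5][NH-:1]` and `COC(=O)C[C:6]#[CH:9]`. One is a chain of three heavy atoms: C7 sits on a triple bond to N5, N5 carries the positive formal charge, and N1, with its hydrogen, carries the negative one. The other has a triple bond between C6 and C9, where C9 is the terminal carbon with its hydrogen and C6 carries the methylene that leads on to the ester group. Both ends of the chain, C7 and N1, have to find a carbon of that triple bond. Nothing leaves. The product on either side is a five-membered ring with two neighbouring nitrogens, and both formal charges are gone from the drawing.

The fork is a matter of which carbon goes to which end. The substituted carbon at carbon path is `[CH:7]#[N+:5][NH-:1].COC(=O)C[C:6]#[CH:9]>>COC(=O)C[c:6]1[cH:7][n:5][nH:1][cH:9]1`: C7-C6 forms, N1-C9 forms, and C6 keeps its side chain between C7 and C9. The substituted carbon at nitrogen path is `[CH:7]#[N+:5][NH-:1].COC(=O)C[C:6]#[CH:9]>>COC(=O)C[c:6]1[nH:1][n:5][cH:7][cH:9]1`: C7-C9 forms, N1-C6 forms, and the carbon with the side chain ends up bonded to N1. Each path makes two new bonds from the same four reacting ends, paired the other way round.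

Three things are open. How far have the new bonds come at each transition state? Does one new bond run ahead of the other on either path? And how high is each barrier?

Take the bonds one path at a time, noting that the bond orders are of Wiberg's kind, in the IAO basis, at B3LYP-D3(BJ)/def2-SVP. Start with the substituted carbon at carbon path. C7-C6 stands at 18% of its change in bond order at the transition state of the substituted carbon at carbon path, and N1-C9 stands at 17% of its change in bond order. Read as a pair, at the transition state of the substituted carbon at carbon path, C7-C6 and N1-C9 are about equally far along.

Now the other pairing. On the substituted carbon at nitrogen path, the reacting atoms at the transition state form a ring of five atoms. C7-C9 stands at 18% of its change in bond order at the transition state of the substituted carbon at nitrogen path, and N1-C6 stands at 16% of its change in bond order. Read as a pair again, at the transition state of the substituted carbon at nitrogen path, C7-C9 and N1-C6 are about equally far along.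

Where do these saddle points stand along their paths? The transition state is early in both paths. And set against each other as whole structures? The two paths are about the same in the mean share of their change in bond order that the two forming bonds have made and the synchronicity, all at the transition state.

That leaves the energies. One convention for everything from here on: unless something else is named, an energy here is an electronic energy at ωB97M-V/def2-TZVP on geometries from B3LYP-D3(BJ)/def2-SVP in the gas phase and a barrier is counted from the separated molecules. How high is each barrier, then? From the substituted carbon at carbon path to the substituted carbon at nitrogen path the barrier in electronic energy above the separated molecules at ωB97M-V/def2-TZVP//B3LYP-D3(BJ)/def2-SVP in the gas phase goes down by 1.7 kcal/mol, from 8.4 kcal/mol to 6.7 kcal/mol. The substituted carbon at nitrogen path is favoured over the substituted carbon at carbon path, of the paths computed.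

Next, the far end of each path. The two drawn products are isomers, with the same kinds of ring atoms and the same side chain, and they differ in where that chain stands relative to the nitrogens. How do their reaction energies compare? The reaction energy in electronic energy between the separate, relaxed molecules of the two sides at ωB97M-V/def2-TZVP//B3LYP-D3(BJ)/def2-SVP in the gas phase on the substituted carbon at carbon path, -112.3 kcal/mol, is higher than that on the substituted carbon at nitrogen path, -114.9 kcal/mol.

Final note to self, for checking later: the same two transition states also have barriers at the setting used for the geometries, and the barrier in electronic energy above the separated molecules at B3LYP-D3(BJ)/def2-SVP in the gas phase on the substituted carbon at carbon path, 5.5 kcal/mol, is higher than that on the substituted carbon at nitrogen path, 2.6 kcal/mol.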